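`COC(=O)[C:2]1=[C:9](C(F)(F)F)[N:5](C)[C:10](=[O:4])[C:7]1=O>>COC(=O)[C:2](/[C:9](C(F)(F)F)=[N:5]/C)=[C:7]=O.[C-:10]#[O+:4]`

`COC(=O)[C:2]1=[C:9](c2ccccc2Cl)[N:5](C)[C:10](=[O:4])[C:7]1=[O:6]>>COC(=O)[C:2](/[C:9](c1ccccc1Cl)=[N:5]/C)=[C:7]=[O:6].[C-:10]#[O+:4]`

Taken from left to right as drawn, the one reaction is a loss of carbon monoxide from a pyrrole-2,3-dione to an imidoylketene and so is the other.

The trifluoromethyl member carries a trifluoromethyl group on C9 where the 2-chlorophenyl member carries a 2-chlorophenyl group, and this is the single change between the two structures. The left-hand side of each member is one molecule, built on a five-membered ring. That ring runs from C2 through C9, N5, C10 and C7 back to C2, with a double bond between C2 and C9 and with O4 doubly bonded to C10. The right-hand side of each member holds two molecules: an open-chain imidoylketene, in which N5, C9, C2 and C7 form a chain, and carbon monoxide, made up of C10 and O4.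

The same bonds change in both members. N5-C10 breaks and C10-C7 breaks, and the five-membered ring is gone. C2-C9 drops to a single bond. N5-C9 rises to a double bond, C7-C2 rises to a double bond, and C10-O4 rises to a triple bond.

The changed group stands directly on an atom whose bonds change, on both sides: C9 is the shared end of C2-C9 and N5-C9. On the left-hand side, C9 is bonded to N5, an end of N5-C10, and to C2, which is bonded to C7, an end of C10-C7. On the right-hand side, the group stands on C9 of the imidoylketene, with N5 and C2 as the neighbours of C9, and carbon monoxide carries no part of it.

The reaction energies compared are electronic ones, from the single level B3LYP-D3(BJ)/def2-SVP; lower means further towards the negative; at 1.0 kcal/mol or less apart, two reaction energies are too close to call; in the solvent model no structure is relaxed again: reactants and products stand as optimised in the gas phase; a reaction energy is, for both members, the difference between the separate, relaxed molecules of the two sides, left-hand side subtracted from right-hand side.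

The trifluoromethyl member has a reaction energy of 35.2 kcal/mol in the gas phase, the 2-chlorophenyl member one of 39.5 kcal/mol; the two differ by 4.3 kcal/mol, with the trifluoromethyl member the lower.

The trifluoromethyl member's reaction energy in a conductor-like polarizable continuum model of acetonitrile amounts to 38.9 kcal/mol, the 2-chlorophenyl member's to 44.4 kcal/mol: the trifluoromethyl member is lower in reaction energy by 5.5 kcal/mol.

The difference, the 2-chlorophenyl member's reaction energy less the trifluoromethyl member's, is what a formal exchange would cost or give: the 2-chlorophenyl member's reaction forwards together with the trifluoromethyl member's backwards.

The step from the gas phase to the conductor-like model of acetonitrile changes the reaction energy of the trifluoromethyl member by +3.7 kcal/mol and that of the 2-chlorophenyl member by +4.9 kcal/mol; the difference reads +4.3 kcal/mol in the gas phase and +5.5 kcal/mol in the conductor-like model of acetonitrile and so changes by 1.2 kcal/mol.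

For 202 pairs from 139 reactions of the class, signs aside, the median is 4.5 kcal/mol for a reaction energy's shift and 0.7 kcal/mol for a difference's change, and 1.6 kcal/mol bounds the change in eight pairs out of ten; for the 150 pairs that can be ranked in the gas phase, the ranking in the conductor-like model of acetonitrile is the same in 135, reversed in none and too close to call in 15; that count includes this pair.

Given a further pair from this class, take the difference as it stands in the gas phase and use that value in the conductor-like model of acetonitrile: eight pairs out of ten stay within 1.6 kcal/mol; the ranking is kept in 135 of 150 ranked pairs; one reaction energy alone shifts by 4.5 kcal/mol in the median, at least double the 0.7 kcal/mol of a difference; whether the continuum model is right in itself, these counts do not say.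

This pair's own difference changes by 1.2 kcal/mol between the two settings, within the rule's 1.6 kcal/mol; the trifluoromethyl member stays the lower member, in the gas phase and in the conductor-like model of acetonitrile.

How often such an estimate holds was counted on some computed cases of the class; for further cases it may hold less often.

The gas-phase reaction energies are better taken from ωB97M-V/def2-TZVP, which on the same geometries gives +24.4 kcal/mol for the trifluoromethyl member and +28.9 kcal/mol for the 2-chlorophenyl member.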